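`COc1ccc([C@@:1]2(C)[CH2:6][CH:8]=[N:3]2)cc1>>COc1ccc(/[C:1](C)=[N:3]/[CH:8]=[CH2:6])cc1`

`CC(=O)O[C@:1]1(C)[CH2:6][CH:8]=[N:3]1>>CC(=O)O/[C:1](C)=[N:3]/[CH:8]=[CH2:6]`

Taken from left to right as drawn, the one reaction is a four-electron ring opening of a 1-azetine and so is the other.

Both reactions change the bonds of the same four atoms: C1, C6, C8 and N3. On the left-hand side of each reaction these atoms form a ring. C1 is bonded to C6 and N3 and carries a methyl group and one other group. C6 is a methylene carbon bonded to C8, and C8 carries one hydrogen and is doubly bonded to N3. On the right-hand side of each reaction the ring is gone, and the four atoms form an open chain running from C1 through N3 and C8 to C6, which is now a terminal methylene carbon. The C1-C6 bond breaks. The N3-C1 bond rises to a double bond, the C6-C8 bond rises to a double bond, and the C8-N3 bond drops to a single bond. The one group changed is the other group on C1. In the 4-methoxyphenyl member it is 4-methoxyphenyl, attached through a ring carbon. In the acetoxy member it is acetoxy, attached through its singly bonded oxygen. On both sides of both reactions this group sits directly on C1, an atom whose bonds change.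

Neither the kind of energy nor the medium changes: each number is an electronic reaction energy in the gas phase; at neither level is a structure relaxed again: reactants and products stand as optimised at B3LYP-D3(BJ)/def2-SVP; a difference of 1.0 kcal/mol or less is too close to call; above that, the lower reaction energy is the more negative or less positive one; right-hand side less left-hand side, taken between the reactant and the product, each at its lowest located minimum: that is either member's reaction energy.

For the reaction energy at B3LYP/def2-SVP the calculation returns -14.8 kcal/mol for the 4-methoxyphenyl member and -11.6 kcal/mol for the acetoxy member; the 4-methoxyphenyl member's reaction energy is the lower of the two, by 3.2 kcal/mol.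

Taken at B3LYP-D3(BJ)/def2-SVP, the reaction energy is -13.4 kcal/mol in the 4-methoxyphenyl member's case and -10.4 kcal/mol in the acetoxy member's; the difference comes to 3.0 kcal/mol, and the lower value belongs to the 4-methoxyphenyl member.

Run the acetoxy member's reaction forwards and the 4-methoxyphenyl member's backwards, on paper: the energy of that exchange is the acetoxy member's reaction energy less the 4-methoxyphenyl member's.

The step from B3LYP/def2-SVP to B3LYP-D3(BJ)/def2-SVP changes the reaction energy of the 4-methoxyphenyl member by +1.4 kcal/mol and that of the acetoxy member by +1.2 kcal/mol; the difference was +3.2 kcal/mol and becomes +3.0 kcal/mol: a change of 0.2 kcal/mol.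

From 336 reactions of this class 399 pairs were formed and counted: the median shift of a reaction energy is 1.0 kcal/mol in size, the median change of a difference 0.3 kcal/mol; eight in ten differences change by 0.7 kcal/mol or less; for the 312 pairs that can be ranked at B3LYP/def2-SVP, the ranking at B3LYP-D3(BJ)/def2-SVP is the same in 297, reversed in 1 and too close to call in 14; that count includes this pair.

If a further pair from the class is to be judged, take the difference at B3LYP-D3(BJ)/def2-SVP to be its value at B3LYP/def2-SVP: within 0.7 kcal/mol of that value eight times out of ten; in 297 of the 312 ranked pairs the lower member stays the same; the 0.3 kcal/mol of a difference compares with 1.0 kcal/mol for a reaction energy on its own: at least double; agreement between the two settings is counted; the accuracy of either level is a separate matter.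

Carried over unchanged, this pair's difference would be off by 0.2 kcal/mol, within the 0.7 kcal/mol allowed; the ranking is the same both times: the 4-methoxyphenyl member lies lower at B3LYP/def2-SVP and at B3LYP-D3(BJ)/def2-SVP.

How often such an estimate holds was counted on some computed cases of the class; for further cases it may hold less often.

On the same geometries the more reliable ωB97M-V/def2-TZVP gives reaction energies of -6.1 kcal/mol for the 4-methoxyphenyl member and -4.7 kcal/mol for the acetoxy member.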